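`C1C[C@@H]2[C@@H](CCC[C@H]2c2cc(c[c:9]c2OC[CH:3]=[CH2:7])-c2ccc3cc(C(O)=O)ccc3c2)CC1`

The benzene ring of the reactant carries the unpaired electron on C9. The neighbouring ring carbon bears the ether oxygen, which joins through a methylene group to the alkene carbons C3 and C7, with C7 the terminal one. The ring carbon on the other side of that oxygen-bearing atom carries a saturated bicyclic group, and a naphthalene ring with a carboxylic acid group stands opposite the oxygen-bearing atom.

As drawn, the step reads `C1C[C@@H]2[C@@H](CCC[C@H]2c2cc(c[c:9]c2OC[CH:3]=[CH2:7])-c2ccc3cc(C(O)=O)ccc3c2)CC1>>C1CCC[C@@H]2CCC[C@H]([C@H]12)c1cc(-c2ccc3c(ccc(c3)C(O)=O)c2)c[c:9]2c1OC[C@@H:3]2[CH2:7]`. The step is an attack of an aryl radical on an allyl group that makes a five-membered ring.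

Which bonds change? C3-C9 forms, and C7-C3 becomes single. In the product the unpaired electron sits on C7.

What would the structures lead one to expect? The forecaster reasoned that an aryl radical was highly reactive. It reasoned that the closure should release a great deal of energy, so the transition state should be early, with a long forming bond. It argued that the short tether should compress the approach slightly. The forecaster expected the twisting of the alkene toward the radical orbital to supply much of the barrier.

How long is the forming bond at the saddle point? The computed structure shows C3-C9 of length 2.31 Å at the saddle point, beside C7-C3 at 1.34 Å at the saddle point. The forecast of 2.30 Å for C3-C9 came out 0.01 Å too short.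

And the alkene bond on either side of that picture? The reactant has C7-C3 measuring 1.32 Å at the path's start. The product shows C7-C3 of length 1.48 Å at the product end of the path, next to a C3-C9 distance of 1.52 Å in the path's last minimum.

What is the barrier? Barriers start from the starting minimum, in gas-phase electronic energy. OrbMol v2 (a neural network potential) produced both energies and geometries. The closure faces a 2.6 kcal/mol barrier. The blind guess of 5.5 kcal/mol for the barrier was 2.9 kcal/mol too high. The path was traced from one starting conformer.

And the energy balance of the step? The computation finds a reaction energy of -34.2 kcal/mol from start to end of the path. The potential aims to copy ωB97M-V in def2-TZVPD.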